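The dipole `[CH:1]#[N+:5][NH-:4]` is a chain of three heavy atoms: C1 carries one hydrogen, the central N5 bears the formal positive charge, and the terminal N4 carries one hydrogen and the formal negative charge. Its partner `[CH:2]#[C:6]C[Si](C)(C)C` is a terminal alkyne. C2 bears only a hydrogen, while C6 is joined to a methylene group that in turn carries the trimethylsilyl group. In the step the C1-C2 bond forms and the N4-C6 bond forms, so the reacting atoms close a ring of five atoms, and the product `C[Si](C)(C)Cc1ccn[nH]1` keeps the silylmethyl group on the ring carbon next to the nitrogen that holds the hydrogen.

From the structures one would expect a reactive, high-energy dipole. The forecaster reasoned that the silylmethyl group is not conjugated with the triple bond, and it reasoned that the group's electronic influence should stay small. The forecaster judged that the frontier orbitals of dipole and alkyne lie close together, so the climb should be an easy one for a cycloaddition. For the energy released, the forecaster argued that two pi bonds are traded for two sigma bonds and a pyrazole ring. It reasoned that this trade and the instability of the dipole should make the reaction energy strongly negative.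

Any figure needs its convention: barriers are counted from the separated molecules; unless something else is named they are given in electronic energy, in the gas phase, at ωB97M-V/def2-TZVP//B3LYP-D3(BJ)/def2-SVP. On the height of the saddle point, the blind forecast of 10.0 kcal/mol for the barrier in electronic energy above the separated molecules at ωB97M-V/def2-TZVP//B3LYP-D3(BJ)/def2-SVP in the gas phase came out exactly right, which counts as a hit. The products lie at a -110.4 kcal/mol reaction energy in electronic energy between the separate, relaxed molecules of the two sides at ωB97M-V/def2-TZVP//B3LYP-D3(BJ)/def2-SVP in the gas phase. The blind forecast of -72.0 kcal/mol for the reaction energy in electronic energy between the separate, relaxed molecules of the two sides at ωB97M-V/def2-TZVP//B3LYP-D3(BJ)/def2-SVP in the gas phase came out 38.4 kcal/mol too high.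

The same saddle point carries several figures once the level of theory is varied: keeping the structures of the saddle point and of the minima on both sides as B3LYP-D3(BJ)/def2-SVP gave them, the barrier in electronic energy above the separated molecules in the gas phase is 6.2 kcal/mol at B3LYP-D3(BJ)/def2-SVP, 11.4 kcal/mol at B3LYP/6-31G(d), 6.2 kcal/mol at PBE0-D3(BJ)/def2-SVP, 11.9 kcal/mol at ωB97X-D/def2-TZVP and 10.0 kcal/mol at ωB97M-V/def2-TZVP. Against the geometry's own level, going from B3LYP-D3(BJ)/def2-SVP to B3LYP/6-31G(d)//B3LYP-D3(BJ)/def2-SVP, in electronic energy in the gas phase, raises the barrier, counted from the separated molecules, by 5.2 kcal/mol. With the other small-basis functional, going from B3LYP-D3(BJ)/def2-SVP to PBE0-D3(BJ)/def2-SVP//B3LYP-D3(BJ)/def2-SVP, in electronic energy in the gas phase, moves the barrier, counted from the separated molecules, by 0.0 kcal/mol, which counts as about the same. Finally, going from B3LYP-D3(BJ)/def2-SVP to ωB97X-D/def2-TZVP//B3LYP-D3(BJ)/def2-SVP, in electronic energy in the gas phase, raises the barrier, counted from the separated molecules, by 5.7 kcal/mol.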